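The 3,5-difluorophenyl member: `C[C:3](=[O:1])[CH:10]=[C:2]=[O:8].C[C:6](c1cc(F)cc(F)c1)=[O:5]>>C[C:3]1=[CH:10][C:2](=[O:8])[O:5][C@@:6](C)(c2cc(F)cc(F)c2)[O:1]1`

The pentafluorophenyl member: `C[C:3](=[O:1])[CH:10]=[C:2]=[O:8].C[C:6](c1c(F)c(F)c(F)c(F)c1F)=[O:5]>>C[C:3]1=[CH:10][C:2](=[O:8])[O:5][C@@:6](C)(c2c(F)c(F)c(F)c(F)c2F)[O:1]1`

The two reactions shown share their class: either one, taken from left to right as drawn, is a [4+2] cycloaddition of an alpha-oxoketene with a carbonyl compound to a 1,3-dioxin-4-one.

Same left-hand partner in both members, the alpha-oxoketene: C3 carries a methyl group and the carbonyl oxygen O1 and is bonded to C10; C10 is doubly bonded to C2, and C2 carries O8. The second partner in each is a ketone, with C6 doubly bonded to O5 and carrying a methyl group and an aryl ring. Right-hand side of each: one molecule, with a ring made up of O1, C3, C10, C2, O5 and C6.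

Two bonds form, the same two in both members: O1-C6 and C2-O5. Nothing breaks outright. O1-C3 drops to a single bond, C6-O5 drops to a single bond, C10-C2 drops to a single bond, and C3-C10 rises to a double bond.

The one group that changes is the aryl ring on C6. The 3,5-difluorophenyl member has fluorine on two ring carbons; the pentafluorophenyl member has it on all five ring carbons open to a substituent. On both sides of each reaction, that ring sits directly on C6, an atom whose bonds change: on the left C6 holds it beside the double bond to O5, on the right beside the ring oxygens O1 and O5. The fluorines themselves stand on carbons of the aryl ring, none on an atom whose bonds change.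

At neither level is a structure relaxed again: reactants and products stand as optimised at B3LYP-D3(BJ)/def2-SVP; the four reaction energies are electronic energies, computed for the gas phase; lower means more negative or less positive, and a lower member is named only where the two differ by more than 1.0 kcal/mol; either member's reaction energy is a difference between the separate, relaxed molecules of the two sides: right-hand side less left-hand side.

The reaction energies at M06-2X/def2-TZVP are -27.5 kcal/mol (the 3,5-difluorophenyl member) and -29.0 kcal/mol (the pentafluorophenyl member): the pentafluorophenyl member is lower in reaction energy by 1.5 kcal/mol.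

The 3,5-difluorophenyl member's reaction energy at ωB97M-V/def2-TZVP amounts to -26.3 kcal/mol, the pentafluorophenyl member's to -28.1 kcal/mol, so that the pentafluorophenyl member lies 1.8 kcal/mol lower.

On paper, the pentafluorophenyl member's reaction forwards and the 3,5-difluorophenyl member's backwards add up to an exchange, whose energy is the pentafluorophenyl member's reaction energy less the 3,5-difluorophenyl member's.

From M06-2X/def2-TZVP to ωB97M-V/def2-TZVP, +1.2 kcal/mol is the shift of the 3,5-difluorophenyl member's reaction energy and +0.9 kcal/mol that of the pentafluorophenyl member's; the difference was -1.5 kcal/mol and becomes -1.8 kcal/mol: a change of 0.3 kcal/mol.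

The count for this class covers 828 pairs built from 470 reactions: signs aside, the median is 1.9 kcal/mol for a reaction energy's shift and 0.3 kcal/mol for a difference's change, and 0.5 kcal/mol bounds the change in eight pairs out of ten; ranking is possible at M06-2X/def2-TZVP for 571 pairs: at ωB97M-V/def2-TZVP the ranking comes out the same in 531, opposite in none, too close to call in 40; the pairs counted for the class include this pair.

In the case of one more pair from this class, take the difference as it stands at M06-2X/def2-TZVP and use that value at ωB97M-V/def2-TZVP: eight pairs out of ten stay within 0.5 kcal/mol; the ranking is kept in 531 of 571 ranked pairs; for a single reaction energy the median shift is 1.9 kcal/mol: at least twice a difference's 0.3 kcal/mol; what is measured is the change of level, not the error of either level.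

The rule, applied to this pair, misses by 0.3 kcal/mol, within the 0.5 kcal/mol allowed; at M06-2X/def2-TZVP as at ωB97M-V/def2-TZVP, the lower reaction energy belongs to the pentafluorophenyl member.

How often such an estimate holds was counted on some computed cases of the class; for further cases it may hold less often.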